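`[CH:3]#[N+:1][O-:9].O=C(Oc1ccccc1)[CH:4]=[CH2:7]`

Notes to self on the nitrile oxide plus acrylate cycloaddition.

The ring in which everything happens has five atoms: C3, N1 and O9 from `[CH:3]#[N+:1][O-:9]`, and C4 and C7 from `O=C(Oc1ccccc1)[CH:4]=[CH2:7]`. At the transition state these reacting atoms form a ring of five, and the ester carbonyl group is s-cis to the reacting C7-C4 double bond. The product `O=C(Oc1ccccc1)[C@H:4]1[O:9][N:1]=[CH:3][CH2:7]1` keeps all five as ring members, with the phenyl ester group hanging on C4.

Reading the drawn structures: C3-C7 forms, joining the carbon end of the three-atom partner to the methylene end of the alkene. O9-C4 forms, joining the oxygen end to the alkene carbon that carries the ester. C7-C4 drops to a single bond. The triple bond drawn between C3 and N1 ends as a double bond in the product. O9 starts with a formal negative charge and N1 with a positive one; the product is drawn free of formal charges.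

Questions to carry along the path. Where does the transition state lie in the stretch in which the bonds change? Do the two new bonds change together or one after the other? How high is the barrier?

Conventions, so I don't mix things up later: by bond order is meant the Wiberg bond order in the IAO basis. For the energies, barriers are counted from the complex of the two partners; unless something else is named they are given in electronic energy, in the gas phase, at B3LYP-D3(BJ)/def2-SVP.

Start on the reactant side and look at the two gaps across the ring, the carbon-carbon one and the oxygen-carbon one. In the calculation, 24% into the stretch of the path in which the bonds change, the electronic energy at B3LYP-D3(BJ)/def2-SVP in the gas phase stands at 12.7 kcal/mol above the complex of the two partners; C3-C7 is 2.23 Å long (bond order 0.25), O9-C4 is 2.50 Å long (0.13).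

Where is the top? The transition state comes at 30% of the stretch of the path in which the bonds change. By progress of the bonds, judged by how far the bond changes have come, the transition state is early.

The height of that top comes out as a barrier of 13.1 kcal/mol in electronic energy above the complex of the two partners at B3LYP-D3(BJ)/def2-SVP in the gas phase. A single-point energy on the same geometry gives a barrier of 16.6 kcal/mol in electronic energy above the complex of the two partners at ωB97M-V/def2-TZVP//B3LYP-D3(BJ)/def2-SVP in the gas phase.

Next thing to look at, past the top: the same two gaps again, lengths and bond orders side by side, plus where the energy now stands. On the product side of the saddle, 52% into the stretch of the path in which the bonds change, the electronic energy at B3LYP-D3(BJ)/def2-SVP in the gas phase stands at 5.2 kcal/mol above the complex of the two partners; C3-C7 is 1.80 Å long (bond order 0.71), O9-C4 is 2.29 Å long (0.38).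

To pin each new bond down by one number, I ask where along the stretch it passes the midpoint of its own change. The computed path says that C3-C7 reaches half of its change at 40% of the stretch of the path in which the bonds change, and that O9-C4 reaches half of its change at 60% of that stretch.

Is there any pause or separate phase in between? According to the calculation, along the path the bonds change in one stage.

That leaves the question of sequence for the two ring-closing bonds, and the computed answer is that along the path O9-C4 lags behind C3-C7.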